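`[RhH2+:4]<-1<-2(<-[CH:7](c3oc(-c4cc(cnc4)OC[C@@H]4C[C@@H]5[C@@H](C5)N4)n[n:6]3)=[CH2:8]2)(<-[OH:1]C)<-[P:5](c2ccccc2)(CC[P:3]1(c1ccccc1)c1ccccc1)c1ccccc1`

A: The bisphosphine chelate, the methanol, the oxadiazole ring, the pyridine ring, the bicyclic amine arm and the hydride on Rh4 other than H4 all come through this step with their bonds in place.

B: The step reads `[RhH2+:4]<-1<-2(<-[CH:7](c3oc(-c4cc(cnc4)OC[C@@H]4C[C@@H]5[C@@H](C5)N4)n[n:6]3)=[CH2:8]2)(<-[OH:1]C)<-[P:5](c2ccccc2)(CC[P:3]1(c1ccccc1)c1ccccc1)c1ccccc1>>[RhH+:4]<-1(<-[P:5](c2ccccc2)(c2ccccc2)CC[P:3]1(c1ccccc1)c1ccccc1)(<-[OH:1]C)[C@@H:7]([CH3:8])c1[n:6]nc(o1)-c1cncc(OC[C@H]2N[C@H]3[C@@H](C2)C3)c1`. The neural network potential OrbMol v2 supplied energies and coordinates.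

A: What sits on the metal?

B: At the start Rh4 bears bis(diphenylphosphino)ethane and methanol. Beside them Rh4 holds H4, a further hydride and the alkene C7-C8 side-on, with the oxadiazole ring on C7. At the start the alkene is already lined up with the bond from Rh4 to H4.

A: And what happens there?

B: The change drawn is an insertion of an alkene into one rhodium-hydrogen bond of a cationic dihydride. C8-H4 forms, and Rh4-H4 and Rh4-C8 pass into an agostic contact. At the end H4 and C8 are held by Rh4 in an agostic contact, which the drawing does not show. This is a single step of the cycle, from a complex taken as formed. The system bears one positive charge in all, and no counterion was included.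

A: The forecaster saw the structures, the kind of step and a remark on the starting form, and no number.

B: The forecaster took the trivalent cationic rhodium to hold its hydrides weakly, above all a hydride opposite a strong phosphorus donor, and saw that H4 had only to slide onto C8 while C7 stayed on the metal. The forecaster reasoned that the electron-poor oxadiazole ring polarised the alkene, letting C7 hold the metal well and leaving the terminal C8 to take the hydride, with the amine arm far away as a spectator. Little reorganisation and little crowding at C8 pointed the forecaster to a low barrier. The forecaster pictured the product as an alkyl hydride with an open site, partly filled by an agostic contact from the new methyl group or by a weak contact from N6. Trading a side-on alkene bond and a metal-hydrogen bond for a strong carbon-hydrogen bond and a metal-carbon bond looked exothermic to the forecaster, though tempered by unsaturation at the metal and lost back-donation. The saddle point was judged early to moderately early, with H4 still firmly attached to the metal.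

A: What did the calculation find along the bonds?

B: Rh4-H4 goes from 1.57 Å in the reactant form to 1.62 Å at the saddle point and to 1.87 Å in the product form. The guess of 1.67 Å for Rh4-H4 at the saddle point turned out 0.05 Å too long. Rh4-C8 is 2.22 Å in the reactant form, 2.22 Å in the transition state and 2.34 Å in the product form. In the product form C8-H4 stands at 1.18 Å. No length is given for C8-H4 in the transition state, where the method is less certain. In the reactant form C7-C8 is 1.39 Å, at the transition state 1.42 Å, in the product form 1.50 Å. At the saddle point Rh4-C7 is 2.17 Å, in the product form 2.08 Å. Rh4-P3 is 2.38 Å in the reactant form, 2.34 Å in the transition structure and 2.24 Å in the product form. Rh4-P5 moves from 2.27 Å through 2.29 Å in the transition state to 2.34 Å. The angle C7-Rh4-H4 reads about 85° at the saddle point, against about 100° in the reactant form and 69° in the product form.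

A: And the methanol?

B: H1···N6 stays at 1.7 Å throughout.

A: Now the energies.

B: OrbMol v2 was fitted to ωB97M-V/def2-TZVPD; a small network taught at that level on similar steps corrected the electronic energies. The electronic energies contain no zero-point energy, and a hydrogen moves in this step. Counting starts at the starting minimum, in gas-phase electronic energy. The calculation gives a barrier that comes to 2.3 kcal/mol. One starting conformer stands behind the barrier. For the barrier the forecast came to 7.0 kcal/mol, 4.7 kcal/mol too high. The profile also holds 6.4 kcal/mol for the reverse step. Counted from the start, the final form is 4.1 kcal/mol lower. For the end minus the start the guess came to -10.0 kcal/mol, 5.9 kcal/mol too low. In one direction, forward or back, the barrier lies near the method's error. Forms with the ligands rearranged were not computed.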